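Look at the two molecules as drawn before you think about any energy. The ether is `C[CH2:6][O:9][CH3:4]`: the oxygen O9 carries a methyl group, whose carbon is C4 and one of whose hydrogens is H4, and an ethyl group, joined through its methylene carbon C6. The partner is `C=C[N:3]=[CH2:5]`: the nitrogen N3 bears a vinyl group on one side and is doubly bonded to the terminal methylene carbon C5 on the other. The products are `C=O` and `C=CN(C)CC`.

Which bonds have to change? C5-H4 forms and C6-N3 forms. C4-H4 breaks and C6-O9 breaks. C4-O9 rises to a double bond, and C5-N3 drops to a single bond. The reacting atoms H4, C4, O9, C6, N3 and C5 form a ring of six atoms at the transition state.

What would one expect from the structures alone? The forecaster reasoned that H4 would move with hydride character toward C5, and that O9 would support the charge developing at C4. The forecaster thought that O9 would then become a good leaving group for C6, so that C6-O9 should loosen while N3 would still be closing in on C6. It reasoned that passing a saturated carbon between two heteroatoms should be costly, and that the gas phase would offer nothing to steady the charge separation. The forecaster expected the vinyl group to weaken N3 as a nucleophile, and it expected a very high barrier. With the two transfers offset, the path should run in two stages through one transition state. The forecaster pictured that transition state as central between the two ends.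

Now follow the path itself. Two conventions come in here: unless something else is named, an energy here is an electronic energy at B3LYP-D3(BJ)/def2-SVP in the gas phase, and a barrier is counted from the complex of the two partners. Also, charges are IAO charges and bond orders are Wiberg bond orders in the IAO basis.

Where do the four bonds stand at the reactant end of the stretch? Keep your eye on the two contacts of C6, and you find that at 2% of the stretch of the path in which the bonds change the electronic energy at B3LYP-D3(BJ)/def2-SVP in the gas phase is 43.7 kcal/mol above the complex of the two partners, with C5-H4 at 2.30 Å (bond order 0.02), C6-N3 at 2.34 Å (0.04), C4-H4 at 1.11 Å (0.93), C6-O9 at 1.73 Å (0.83).

How high is the top? The climb comes out as a 77.1 kcal/mol barrier in electronic energy above the complex of the two partners at B3LYP-D3(BJ)/def2-SVP in the gas phase. Beside it stands an 83.7 kcal/mol barrier in electronic energy above the complex of the two partners at ωB97M-V/def2-TZVP//B3LYP-D3(BJ)/def2-SVP in the gas phase. On the height: the blind forecast of 55.0 kcal/mol for the barrier in electronic energy above the complex of the two partners at B3LYP-D3(BJ)/def2-SVP in the gas phase was 22.1 kcal/mol too low.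

Where along the stretch is that top? In the calculation the transition state lies at 32% of the stretch of the path in which the bonds change. The blind forecast that the transition state would be central does not hold: judged by how far the bond changes have come, the transition state is early.

Next, turn from the ethyl carbon to the hydrogen. Go well past the top and ask what H4 is doing between C4 and C5, and what remains between C6 and O9; there, at 75% of the stretch of the path in which the bonds change the electronic energy at B3LYP-D3(BJ)/def2-SVP in the gas phase is 40.0 kcal/mol above the complex of the two partners, with C5-H4 at 1.90 Å (bond order 0.19), C6-N3 at 1.51 Å (0.93), C4-H4 at 1.22 Å (0.73), C6-O9 at 2.47 Å (0.01).

Do the bonds change one after the other? For the ethyl group against the hydrogen, along the path C6-O9 changes before C4-H4. Likewise, along the path C6-N3 changes before C5-H4. The forecaster's picture of H4 moving first, with O9 then leaving C6, does not hold. And what of the two bonds that H4 takes part in? Along the path C4-H4 and C5-H4 change together.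

What of the two bonds at C6? The blind forecast that C6-O9 would change before C6-N3 along the path has the numbers leaning for it: the bond orders put C6-O9 ahead, though not by enough on every measure for a firm call.

As for the overall form of the path, the forecast that the path would run in two stages holds: the path runs in two stages through a single transition state, with no minimum between them.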